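How far does the barrier of this step differ from level to level when the structures stay those of a single optimisation?

The ring in which the bonds change is the one that the reacting atoms form at the saddle point of `C=C[C:2]#[N+:4][O-:6].CC[C:5]#[C:1]C>>C=C[c:2]1[n:4][o:6][c:5](CC)[c:1]1C`: five atoms, namely C2, N4, O6, C5 and C1. As drawn, from left to right, this step is a 1,3-dipolar cycloaddition of a nitrile oxide to an alkyne. In the nitrile oxide, C2 carries the ethenyl group and is bonded to N4, which bears a formal positive charge; O6, bonded to N4, bears a formal negative charge. In the alkyne, C1 carries a methyl group and C5 an ethyl group. Two bonds form, C2-C1 and O6-C5. Each substituent stays on its carbon, and the drawn product holds C2, N4, O6, C5 and C1 in a ring of five atoms.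

The saddle point and the minima on both sides were optimised at B3LYP-D3(BJ)/def2-SVP, and every other level here is a single point on those structures. For the energies, here the level is B3LYP-D3(BJ)/def2-SVP in the gas phase, energies are told in electronic energy and a barrier is measured from the separated molecules, save where something else is named. What, then, does each change of level do to the barrier, and in which direction?

Begin with a change of basis set alone. In electronic energy in the gas phase, the change from B3LYP-D3(BJ)/def2-SVP to B3LYP-D3(BJ)/def2-TZVP//B3LYP-D3(BJ)/def2-SVP raises the barrier, counted from the separated molecules, by 2.7 kcal/mol. A second basis set comes next. In electronic energy in the gas phase, the change from B3LYP-D3(BJ)/def2-SVP to B3LYP-D3(BJ)/6-31G(d)//B3LYP-D3(BJ)/def2-SVP lowers the barrier, counted from the separated molecules, by 1.7 kcal/mol. Now keep that basis set and take the dispersion term out of the level. In electronic energy in the gas phase, the change from B3LYP-D3(BJ)/def2-SVP to B3LYP/6-31G(d)//B3LYP-D3(BJ)/def2-SVP raises the barrier, counted from the separated molecules, by 4.7 kcal/mol. Two further functionals remain. In electronic energy in the gas phase, the change from B3LYP-D3(BJ)/def2-SVP to ωB97M-V/def2-TZVP//B3LYP-D3(BJ)/def2-SVP raises the barrier, counted from the separated molecules, by 4.5 kcal/mol. The other one completes the series. In electronic energy in the gas phase, the change from B3LYP-D3(BJ)/def2-SVP to ωB97X-D/6-311+G(d,p)//B3LYP-D3(BJ)/def2-SVP raises the barrier, counted from the separated molecules, by 5.2 kcal/mol.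

How high is the barrier itself at each level? The reference is a 13.4 kcal/mol barrier in electronic energy above the separated molecules at B3LYP-D3(BJ)/def2-SVP in the gas phase. The first change of basis set leads to a 16.1 kcal/mol barrier in electronic energy above the separated molecules at B3LYP-D3(BJ)/def2-TZVP//B3LYP-D3(BJ)/def2-SVP in the gas phase. The second leads to an 11.7 kcal/mol barrier in electronic energy above the separated molecules at B3LYP-D3(BJ)/6-31G(d)//B3LYP-D3(BJ)/def2-SVP in the gas phase. Next in the series stands an 18.1 kcal/mol barrier in electronic energy above the separated molecules at B3LYP/6-31G(d)//B3LYP-D3(BJ)/def2-SVP in the gas phase. Of the two further functionals, the first gives a 17.9 kcal/mol barrier in electronic energy above the separated molecules at ωB97M-V/def2-TZVP//B3LYP-D3(BJ)/def2-SVP in the gas phase. The second gives an 18.6 kcal/mol barrier in electronic energy above the separated molecules at ωB97X-D/6-311+G(d,p)//B3LYP-D3(BJ)/def2-SVP in the gas phase.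

And how far apart do the two ends of the path lie, taken in the same order of levels? The reference here is a reaction energy that comes to -78.9 kcal/mol in electronic energy between the separate, relaxed molecules of the two sides at B3LYP-D3(BJ)/def2-SVP in the gas phase. The first change of basis set leads to a reaction energy that comes to -73.3 kcal/mol in electronic energy between the separate, relaxed molecules of the two sides at B3LYP-D3(BJ)/def2-TZVP//B3LYP-D3(BJ)/def2-SVP in the gas phase. The second leads to a reaction energy that comes to -82.7 kcal/mol in electronic energy between the separate, relaxed molecules of the two sides at B3LYP-D3(BJ)/6-31G(d)//B3LYP-D3(BJ)/def2-SVP in the gas phase. Next stands a reaction energy that comes to -75.5 kcal/mol in electronic energy between the separate, relaxed molecules of the two sides at B3LYP/6-31G(d)//B3LYP-D3(BJ)/def2-SVP in the gas phase. The series goes on with a reaction energy that comes to -83.1 kcal/mol in electronic energy between the separate, relaxed molecules of the two sides at ωB97M-V/def2-TZVP//B3LYP-D3(BJ)/def2-SVP in the gas phase. It closes with a reaction energy that comes to -80.7 kcal/mol in electronic energy between the separate, relaxed molecules of the two sides at ωB97X-D/6-311+G(d,p)//B3LYP-D3(BJ)/def2-SVP in the gas phase.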